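`C[C:3]1=[CH:5][S:2][C@@H:1]1Br>>C/[C:3]([CH:5]=[S:2])=[CH:1]\Br`

`CC(C)O[C@@H:1]1[C:3](C)=[CH:5][S:2]1>>CC(C)O/[CH:1]=[C:3](\C)[CH:5]=[S:2]`

Each of the two reactions drawn here, read from left to right, is a four-electron ring opening of a 2H-thiete.

The single change between the two structures is one group: a bromine atom in the bromo member, and an isopropoxy group, bound through its oxygen, in the isopropoxy member. Each reactant is a four-membered ring of C1, S2, C5 and C3, holding one sulfur atom, with a double bond between C3 and C5 and a methyl group on C3. The changed group sits directly on C1, one end of the bond that breaks. In both reactions S2-C1 breaks and the ring opens. S2-C5 rises to a double bond, C3-C1 rises to a double bond, and C5-C3 drops to a single bond. Each product is an open chain: a carbon-sulfur double bond at C5 is joined to C3, which keeps its methyl group and is now double-bonded to C1, and C1 still bears the bromine atom or the isopropoxy group.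

The geometries come from the gas phase for both media; the barriers are given in electronic energy, all of them at B3LYP-D3(BJ)/def2-SVP; the zero of both barriers is the reactant at its lowest located minimum; a gap is called only where it is larger than 1.0 kcal/mol.

The bromo member's barrier stands at 19.6 kcal/mol and the isopropoxy member's at 8.8 kcal/mol in the gas phase; the isopropoxy member's is the lower by 10.8 kcal/mol.

For the bromo member the barrier in a conductor-like polarizable continuum model of toluene is 19.6 kcal/mol, for the isopropoxy member it is 7.6 kcal/mol: the two lie 12.0 kcal/mol apart, and the isopropoxy member has the lower barrier.

The bromo member's barrier moves by 0.0 kcal/mol from the gas phase to the conductor-like model of toluene, the isopropoxy member's by -1.2 kcal/mol; with its sign, as the isopropoxy member's barrier less the bromo member's, the gap reads -10.8 kcal/mol and then -12.0 kcal/mol: a move of 1.2 kcal/mol.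

Across 114 counted pairs of 91 reactions in this class, a barrier's move has a median size of 0.6 kcal/mol, a gap's move one of 0.2 kcal/mol, and eight of ten gaps move by no more than 0.5 kcal/mol; where the gap is called in the gas phase, in 72 pairs, the order holds in the conductor-like model of toluene in 69, turns in none and is too close to call in 3; the count takes in this pair too.

Turning to a further pair of the class, the gap in the gas phase carries over to the conductor-like model of toluene as it is, within 0.5 kcal/mol in eight cases of ten; a single barrier is another matter: its median move, 0.6 kcal/mol, is at least twice the gap's, 0.2 kcal/mol; how true the continuum model is lies outside these numbers.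

With 1.2 kcal/mol, the move of this pair's gap lies beyond the allowance of 0.5 kcal/mol; the isopropoxy member has the lower barrier in the gas phase and in the conductor-like model of toluene alike: the order holds.

How often such an estimate holds was counted on some computed cases of the class; for further cases it may hold less often.

The gas-phase barriers are better taken from ωB97M-V/def2-TZVP, which on the same geometries gives 26.6 kcal/mol for the bromo member and 14.4 kcal/mol for the isopropoxy member.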